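I write the step down: `c1([c:6]c(N(C(=O)c2cc(c(Cl)cc2Cl)-c2nc(N)ccc2)C[CH:7]=[CH2:8])n(-c2ccccc2)n1)C(=O)N>>c1(ccccc1)-n1c2[c:6](c(C(N)=O)n1)[C@@H:7]([CH2:8])CN2C(c1cc(-c2cccc(N)n2)c(cc1Cl)Cl)=O`

I read the groups. C6 is the pyrazole ring carbon that carries the unpaired electron. On one side it is bonded to the ring carbon bearing the carboxamide group. On the other side it is bonded to the ring carbon bearing the amide nitrogen. A phenyl group sits on the ring nitrogen next to that carbon. The amide nitrogen holds an acyl group with a dichlorinated aryl ring, and it holds the allyl group. The methylene of the allyl group is bonded to C7, and C7 is double-bonded to C8, the terminal methylene.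

Now I list the bonds. C7-C6 forms. C8-C7 drops to a single bond, and C8 carries the unpaired electron in the product. As drawn, no bond breaks. In the product C7 is a stereocentre.

As drawn, the step is a closure of a five-membered ring by an aryl radical at an allyl group.

I have two questions for the transition state. How far apart are C7 and C6 there? How much has the double bond stretched? My reference for the double bond is C8-C7 at 1.32 Å at the start of the path. The transition state shows C7-C6 of length 2.32 Å at the saddle and C8-C7 at 1.34 Å at the transition state. On the product side I find a C7-C6 distance of 1.51 Å at the path's product end and C8-C7 at 1.48 Å at the path's product end.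

Now I turn to the energies. For these, the measure is gas-phase free energy (low modes treated after Grimme, at 298 K and 1 atm), from the starting minimum. The origin of energies and coordinates is OrbMol v2, a neural network potential. How high is the climb? I get a 3.2 kcal/mol barrier. And where does the step finish? I write down a reaction energy of -32.9 kcal/mol from start to end of the path. The barrier rests on one starting conformer. The potential was trained to match ωB97M-V with def2-TZVPD.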